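Two bonds to silicon carry the change in `C[SiH:8](C)[C@H:1]1[CH:2]=[CH:3][CH:4]=[C:7]1c1ncco1>>C[SiH:8](C)[C@@H:2]1[CH:1]=[C:7](c2ncco2)[CH:4]=[CH:3]1`: Si8-C2 forms and Si8-C1 breaks. The silicon atom bears two methyl groups and one hydrogen, and all three stay on it. On the left it stands on C1, the one saturated carbon of the five-membered carbon ring made up of C1, C2, C3, C4 and C7. C1 also carries a hydrogen, and C7, its other ring neighbour, carries the oxazole ring. C2-C3 and C4-C7 are drawn as double bonds, C1-C7 and C3-C4 as single bonds. On the right the silicon stands on C2, now the saturated ring carbon, and the double bonds have moved around the ring. C1-C7 rises to a double bond and C3-C4 rises to a double bond. C2-C3 drops to a single bond and C4-C7 drops to a single bond. The oxazole ring stays on C7, and in the product C1 stands between C2 and C7.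

As drawn, from left to right, this step is a [1,5]-sigmatropic shift of a silyl group around a cyclopentadiene ring.

The saddle point and the minima on both sides were optimised at B3LYP-D3(BJ)/def2-SVP, and every other level named here is a single point on those geometries. How high does the saddle point stand above the reactant? What energy separates the two sides of the reaction? How far do these numbers differ from one level to another?

The level is B3LYP-D3(BJ)/def2-SVP in the gas phase and the energies are given in electronic energy, unless something else is named; a barrier is counted from the reactant at its lowest located minimum. For the silyl shift, the calculation finds a barrier of 15.7 kcal/mol in electronic energy above the reactant at its lowest located minimum at B3LYP-D3(BJ)/def2-SVP in the gas phase. The two ring isomers are separated by a reaction energy in electronic energy between the separate, relaxed molecules of the two sides at B3LYP-D3(BJ)/def2-SVP in the gas phase that comes to 2.9 kcal/mol.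

The first single-point level brings a barrier of 12.4 kcal/mol in electronic energy above the reactant at its lowest located minimum at M06-2X/6-31G(d)//B3LYP-D3(BJ)/def2-SVP in the gas phase. For the two isomers, the same structures yield a reaction energy in electronic energy between the separate, relaxed molecules of the two sides at M06-2X/6-31G(d)//B3LYP-D3(BJ)/def2-SVP in the gas phase that comes to 1.7 kcal/mol. Set against B3LYP-D3(BJ)/def2-SVP, M06-2X/6-31G(d)//B3LYP-D3(BJ)/def2-SVP lowers the barrier, counted from the reactant at its lowest located minimum, by 3.2 kcal/mol, both in electronic energy in the gas phase.

The second single-point level uses another functional and another basis set, and it brings a barrier of 12.7 kcal/mol in electronic energy above the reactant at its lowest located minimum at ωB97M-V/def2-TZVP//B3LYP-D3(BJ)/def2-SVP in the gas phase. The two isomers then stand at a reaction energy in electronic energy between the separate, relaxed molecules of the two sides at ωB97M-V/def2-TZVP//B3LYP-D3(BJ)/def2-SVP in the gas phase that comes to 1.1 kcal/mol. Set against B3LYP-D3(BJ)/def2-SVP, ωB97M-V/def2-TZVP//B3LYP-D3(BJ)/def2-SVP lowers the barrier, counted from the reactant at its lowest located minimum, by 3.0 kcal/mol, both in electronic energy in the gas phase.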